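What exactly is meant by the barrier of this step, and how high is it?

Start with the groups on the reacting atoms, as drawn: `C[N:5]=[N+:3]=[N-:8].C/[CH:1]=[CH:6]\[N+](=O)[O-]>>C[N:5]1[N:3]=[N:8][C@H:6]([N+](=O)[O-])[C@@H:1]1C`. On the alkene, C1 carries a methyl group and C6 carries the nitro group. On the azide, N5 carries a methyl group, N8 is the bare end and N3 stands between them. Two bonds form, N5-C1 and N8-C6, and they close a ring of five atoms. C1-C6 drops to a single bond, and so does N5-N3. As drawn, from left to right, this step is a 1,3-dipolar cycloaddition of an azide to an alkene.

Before any number, here is what one would expect from the structures. The forecaster reasoned that the nitro group would make the alkene strongly electron-poor. It reasoned that the azide's highest occupied orbital should meet the alkene's lowest unoccupied orbital. The forecaster judged that the largest coefficients would sit on C1 and on N8, so the pairing as drawn would be the mismatched one, but it was mistaken about N8: an azide's highest occupied orbital is largest on the substituted nitrogen, here N5, which makes this pairing the matched one. The forecaster expected a further cost from the methyl group on C1 during ring closure. The forecaster reasoned that this supposed mismatch would push the barrier upward. For the overall energy, the forecaster expected a clearly exothermic step, since two pi bonds would become two sigma bonds. It reasoned that losing the conjugation between the nitro group and the alkene would trim that gain.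

Now for the numbers: here the level is ωB97M-V/def2-TZVP//B3LYP-D3(BJ)/def2-SVP in the gas phase, energies are told in electronic energy and a barrier is measured from the separated molecules, save where something else is named. The calculation finds a 16.8 kcal/mol barrier above the separated molecules, in electronic energy at ωB97M-V/def2-TZVP//B3LYP-D3(BJ)/def2-SVP in the gas phase. On the height of this climb, the blind forecast of 21.0 kcal/mol for the barrier in electronic energy above the separated molecules at ωB97M-V/def2-TZVP//B3LYP-D3(BJ)/def2-SVP in the gas phase came out 4.2 kcal/mol too high.

Next, ask where the count begins. Two partners offer two places to start: far apart, or gathered in the complex that they form. The same saddle point also carries a 21.6 kcal/mol barrier above the complex of the two partners, in electronic energy at ωB97M-V/def2-TZVP//B3LYP-D3(BJ)/def2-SVP in the gas phase. The same question can be put to the method on which the geometries were optimised. Counted from the complex of the two partners the barrier in electronic energy at B3LYP-D3(BJ)/def2-SVP in the gas phase is 7.1 kcal/mol higher than counted from the separated molecules. The depth of the complex is no sharp number here: in a double-zeta basis close partners borrow each other's basis functions, and that lowers both the complex and the transition state by a few kcal/mol against the separated molecules.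

Now keep the geometries and change the method. The barrier in electronic energy above the separated molecules in the gas phase, always with the saddle point and the minima on both sides as optimised at B3LYP-D3(BJ)/def2-SVP, comes to 11.6 kcal/mol at B3LYP-D3(BJ)/def2-SVP, 14.1 kcal/mol at M06-2X/6-31G(d), 11.0 kcal/mol at PBE0-D3(BJ)/def2-SVP and 16.8 kcal/mol at ωB97M-V/def2-TZVP. In the first comparison, going from B3LYP-D3(BJ)/def2-SVP to M06-2X/6-31G(d)//B3LYP-D3(BJ)/def2-SVP, in electronic energy in the gas phase, raises the barrier, counted from the separated molecules, by 2.5 kcal/mol. In the second comparison, going from B3LYP-D3(BJ)/def2-SVP to PBE0-D3(BJ)/def2-SVP//B3LYP-D3(BJ)/def2-SVP, in electronic energy in the gas phase, moves the barrier, counted from the separated molecules, by 0.6 kcal/mol: the two values count as about the same.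

Solvent comes last: going from the gas phase to a conductor-like polarizable continuum model of acetonitrile at B3LYP-D3(BJ)/def2-SVP, in electronic energy, moves the barrier, counted from the separated molecules, by 0.2 kcal/mol: the two values count as about the same, and going from the gas phase to the SMD (solvation model based on density) continuum model of acetonitrile at B3LYP-D3(BJ)/def2-SVP, in electronic energy, moves the barrier, counted from the separated molecules, by 0.8 kcal/mol: the two values count as about the same. For the other solvent, going from the gas phase to a conductor-like polarizable continuum model of toluene at B3LYP-D3(BJ)/def2-SVP, in electronic energy, moves the barrier, counted from the separated molecules, by 0.2 kcal/mol: the two values count as about the same, and going from the gas phase to the SMD (solvation model based on density) continuum model of toluene at B3LYP-D3(BJ)/def2-SVP, in electronic energy, moves the barrier, counted from the separated molecules, by 0.7 kcal/mol: the two values count as about the same.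

Where does the step lead? The step has a reaction energy of -26.3 kcal/mol between the minima at the two ends of the path, in electronic energy at ωB97M-V/def2-TZVP//B3LYP-D3(BJ)/def2-SVP in the gas phase. The geometry's own method reports a reaction energy of -20.3 kcal/mol between the minima at the two ends of the path, in electronic energy at B3LYP-D3(BJ)/def2-SVP in the gas phase. The step also has a reaction energy of -31.1 kcal/mol between the separate, relaxed molecules of the two sides, in electronic energy at ωB97M-V/def2-TZVP//B3LYP-D3(BJ)/def2-SVP in the gas phase. The blind forecast of -28.0 kcal/mol for the reaction energy in electronic energy between the separate, relaxed molecules of the two sides at ωB97M-V/def2-TZVP//B3LYP-D3(BJ)/def2-SVP in the gas phase came out 3.1 kcal/mol too high.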